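We begin at the reactant end of the path, with every bond still as drawn on the left of the board: `[N-:9]=[N+:2]=[O:4].C[C:6](C1OCCO1)=[CH2:1]>>C[C@:6]1(C2OCCO2)[N:9]=[N:2][O:4][CH2:1]1`. The step drawn here, read from left to right, is a 1,3-dipolar cycloaddition of nitrous oxide to an alkene. Let us read the left side slowly. On one side stands `[N-:9]=[N+:2]=[O:4]`, a chain of three atoms, N9, N2 and O4, with a formal negative charge on N9 and a formal positive charge on N2. On the other stands `C[C:6](C1OCCO1)=[CH2:1]`, and its double bond joins C1, a methylene end with two hydrogens, to C6. C6 carries no hydrogen; it holds a methyl group and a five-membered ring with two oxygens in it, joined through the carbon that lies between those oxygens.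

Now the right side, `C[C@:6]1(C2OCCO2)[N:9]=[N:2][O:4][CH2:1]1`. Two bonds form. O4-C1 ties the oxygen end of the chain to the methylene carbon, and N9-C6 ties the nitrogen end to the carbon bearing the two substituents. That closes a five-membered ring, running C1, C6, N9, N2, O4 and back to C1. The formal charges are gone from N9 and N2. C1-C6 drops to a single bond, and O4-N2 drops to a single bond as well. C6 keeps its methyl group and its ring, and it is now a stereocentre as drawn. We keep these labels on the board as we walk along the path.

Two conventions go up next. What follows is electronic energy at B3LYP-D3(BJ)/def2-SVP in the gas phase, with each barrier counted from the complex of the two partners, wherever nothing else is named. Bond orders are Wiberg bond orders in the IAO basis. The path has a single stage.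

Where does the transition state lie? The transition state comes at 45% of the stretch of the path in which the bonds change. At that spot we look at the distances O4-C1 and N9-C6: once 45% of the stretch of the path in which the bonds change lies behind, the electronic energy at B3LYP-D3(BJ)/def2-SVP in the gas phase has come to 28.5 kcal/mol above the complex of the two partners; O4-C1 measures 2.07 Å (bond order 0.35), N9-C6 measures 2.05 Å (0.40). How far have the bond changes come there? Judged by how far the bond changes have come, the transition state is early. How high is the climb to it? The calculation gives a 28.5 kcal/mol barrier above the complex of the two partners, in electronic energy at B3LYP-D3(BJ)/def2-SVP in the gas phase, beside a 32.2 kcal/mol barrier above the complex of the two partners, in electronic energy at ωB97M-V/def2-TZVP//B3LYP-D3(BJ)/def2-SVP in the gas phase.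

Then we turn to O4 and C1 once more, and to N9 and C6: once 99% of the stretch of the path in which the bonds change lies behind, the electronic energy at B3LYP-D3(BJ)/def2-SVP in the gas phase has come to 0.5 kcal/mol above the complex of the two partners; O4-C1 measures 1.52 Å (bond order 0.88), N9-C6 measures 1.57 Å (0.90). From the point at 99% of that stretch the energy has 5.0 kcal/mol yet to fall to the minimum at the product end of the path. The step comes out with a reaction energy of -4.5 kcal/mol between the minima at the two ends of the path, in electronic energy at B3LYP-D3(BJ)/def2-SVP in the gas phase.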